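How far does the barrier of this one step differ when the level of theory changes?

Let us begin with the ring of atoms in which the bonds change. It belongs to the saddle point of this step, `CC(C)[C:5]#[N+:8][O-:6].CS[C:4]#[CH:1]>>CS[c:4]1[c:5](C(C)C)[n:8][o:6][cH:1]1`, and there the reacting atoms C5, N8, O6, C1 and C4 form a ring of five atoms. On the left stands `CC(C)[C:5]#[N+:8][O-:6]`: C5 carries the isopropyl group and is joined to N8, and N8 is joined to O6, with a positive charge on N8 and a negative one on O6. Beside it stands `CS[C:4]#[CH:1]`: C4 carries the methylthio group, and C1, at the end of the triple bond, carries a hydrogen. Two bonds form, C5-C4 and O6-C1. The product has a five-membered ring with the isopropyl group on C5, the methylthio group on C4 and a hydrogen on C1. The step drawn here, read from left to right, is a 1,3-dipolar cycloaddition of a nitrile oxide to an alkyne.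

The saddle point and the minima on both sides were optimised at B3LYP-D3(BJ)/def2-SVP in the gas phase, and every other level here is a single point on those geometries. That leaves three questions open. How high is the barrier at the geometry's own level? What does each other level do to that number? And what becomes of the reaction energy? What follows is electronic energy at B3LYP-D3(BJ)/def2-SVP in the gas phase, with each barrier counted from the separated molecules, wherever nothing else is named.

Take the shifts in turn, beginning with the functional of the geometry and another basis set: from B3LYP-D3(BJ)/def2-SVP to B3LYP-D3(BJ)/def2-TZVP//B3LYP-D3(BJ)/def2-SVP the barrier, counted from the separated molecules, rises by 3.1 kcal/mol; both barriers are in electronic energy in the gas phase. A close relative by name comes next, and from B3LYP-D3(BJ)/def2-SVP to B3LYP/6-31G(d)//B3LYP-D3(BJ)/def2-SVP the barrier, counted from the separated molecules, rises by 6.0 kcal/mol; both barriers are in electronic energy in the gas phase. What of the other functionals, each with its own basis set? From B3LYP-D3(BJ)/def2-SVP to M06-2X/6-311+G(d,p)//B3LYP-D3(BJ)/def2-SVP the barrier, counted from the separated molecules, rises by 5.8 kcal/mol; both barriers are in electronic energy in the gas phase. Two levels remain. From B3LYP-D3(BJ)/def2-SVP to ωB97X-D/6-311+G(d,p)//B3LYP-D3(BJ)/def2-SVP the barrier, counted from the separated molecules, rises by 6.1 kcal/mol; both barriers are in electronic energy in the gas phase. Last in the row, from B3LYP-D3(BJ)/def2-SVP to ωB97M-V/def2-TZVP//B3LYP-D3(BJ)/def2-SVP the barrier, counted from the separated molecules, rises by 4.5 kcal/mol; both barriers are in electronic energy in the gas phase.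

Now the barriers themselves, in the same order. The starting number is a barrier of 8.1 kcal/mol at B3LYP-D3(BJ)/def2-SVP in the gas phase, in electronic energy, above the separated molecules. Next in the row stands a barrier of 11.2 kcal/mol at B3LYP-D3(BJ)/def2-TZVP//B3LYP-D3(BJ)/def2-SVP in the gas phase, in electronic energy, above the separated molecules. Then comes a barrier of 14.1 kcal/mol at B3LYP/6-31G(d)//B3LYP-D3(BJ)/def2-SVP in the gas phase, in electronic energy, above the separated molecules. The third entry is a barrier of 13.9 kcal/mol at M06-2X/6-311+G(d,p)//B3LYP-D3(BJ)/def2-SVP in the gas phase, in electronic energy, above the separated molecules. The row closes with a barrier of 14.2 kcal/mol at ωB97X-D/6-311+G(d,p)//B3LYP-D3(BJ)/def2-SVP in the gas phase, in electronic energy, above the separated molecules and a barrier of 12.6 kcal/mol at ωB97M-V/def2-TZVP//B3LYP-D3(BJ)/def2-SVP in the gas phase, in electronic energy, above the separated molecules.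

Now the far end of the step, the product. The starting number here is a -80.5 kcal/mol reaction energy at B3LYP-D3(BJ)/def2-SVP in the gas phase, in electronic energy, between the separate, relaxed molecules of the two sides. In the same order, the next entry is a -73.6 kcal/mol reaction energy at B3LYP-D3(BJ)/def2-TZVP//B3LYP-D3(BJ)/def2-SVP in the gas phase, in electronic energy, between the separate, relaxed molecules of the two sides. Then comes a -77.1 kcal/mol reaction energy at B3LYP/6-31G(d)//B3LYP-D3(BJ)/def2-SVP in the gas phase, in electronic energy, between the separate, relaxed molecules of the two sides. The third entry is a -79.9 kcal/mol reaction energy at M06-2X/6-311+G(d,p)//B3LYP-D3(BJ)/def2-SVP in the gas phase, in electronic energy, between the separate, relaxed molecules of the two sides. The two remaining entries are a -81.1 kcal/mol reaction energy at ωB97X-D/6-311+G(d,p)//B3LYP-D3(BJ)/def2-SVP in the gas phase, in electronic energy, between the separate, relaxed molecules of the two sides and a -82.6 kcal/mol reaction energy at ωB97M-V/def2-TZVP//B3LYP-D3(BJ)/def2-SVP in the gas phase, in electronic energy, between the separate, relaxed molecules of the two sides.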